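Notes to self on this step, reading it off the drawing: `CC[N+:9](=[CH2:8])[O-:2].COC(=O)[C:7]#[N:3]>>CC[N:9]1[CH2:8][N:3]=[C:7](C(=O)OC)[O:2]1`. Partner A is `[CH2:8]=[N+:9]([O-:2])CC`, which bears O2, C8 and N9, and partner B is `COC(=O)[C:7]#[N:3]`, which bears N3 and C7. On partner A, N9 carries the ethyl group and the formal positive charge, C8 is an unsubstituted methylene end, and O2 carries the formal negative charge. On partner B, C7 bears the methyl ester group, and N3 is the terminal nitrogen of the cyano group, with no substituent on it.

As drawn, from left to right, this step is a 1,3-dipolar cycloaddition of a nitrone to a nitrile.

What has to change? C8-N3 forms and O2-C7 forms, so two new bonds close a ring of five atoms: N9, C8, N3, C7 and O2. C8-N9 drops to a single bond, and N3-C7 goes from triple to double as drawn.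

For everything on bond orders below: the bond orders are of Wiberg's kind, in the IAO basis, at B3LYP-D3(BJ)/def2-SVP. Open questions now. How long are the new bonds at the saddle point? Does one of them run ahead of the other? Which pairing of frontier orbitals lies closer? What does it cost to bend each partner into shape, and how high is the climb?

Start with the geometry. The optimised saddle point has 2.01 Å for C8-N3 and 1.86 Å for O2-C7 at the transition state. For comparison, the finished ring has C8-N3 measuring 1.46 Å at the product end of the path and O2-C7 measuring 1.36 Å.

Which new bond has come further? The bond order of C8-N3 at the transition state, 0.43, and that of O2-C7, 0.44, are about the same, and the two forming bonds have made 41% of their change in bond order on average at the transition state. The remaining ring bonds carry C8-N9 with a bond order of 1.39, N3-C7 with a bond order of 2.39 and N9-O2 with a bond order of 1.13. Along the path C8-N3 and O2-C7 change together. This is a central transition state, and the path has a single stage.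

Next, the electrons, and which partner offers them. On the orbitals, the gap from the HOMO of partner A to the LUMO of partner B at B3LYP-D3(BJ)/def2-SVP, 4.0 eV, is smaller than the gap from the HOMO of partner B to the LUMO of partner A at B3LYP-D3(BJ)/def2-SVP, 8.2 eV.

Now the energies. Convention: barriers are counted from the complex of the two partners; unless something else is named they are given in electronic energy, in the gas phase, at ωB97X-D/def2-TZVP//B3LYP-D3(BJ)/def2-SVP. How high is the climb? The calculation gives an 18.9 kcal/mol barrier in electronic energy above the complex of the two partners at ωB97X-D/def2-TZVP//B3LYP-D3(BJ)/def2-SVP in the gas phase.

What goes into reaching that geometry? The electronic distortion energy of partner B at B3LYP-D3(BJ)/def2-SVP in the gas phase, 8.4 kcal/mol, is smaller than that of partner A, 20.1 kcal/mol. Opposite those costs stands an electronic interaction energy of -23.5 kcal/mol between the two distorted partners at the transition state at B3LYP-D3(BJ)/def2-SVP in the gas phase.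

Where does the step end? The ring closes with a -19.1 kcal/mol reaction energy in electronic energy between the minima at the two ends of the path at ωB97X-D/def2-TZVP//B3LYP-D3(BJ)/def2-SVP in the gas phase.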